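This case starts at the reactant end of the path, with the structures as drawn: `C/[N+:1]([CH2-:7])=[CH:2]/[C:8](C)=[O:5].CC(C)[C:9]#[CH:10]>>CC(C)[C:9]1=[CH:10][CH2:7][N:1](C)[C@@H:2]1[C:8](C)=[O:5]`. As drawn, from left to right, this step is a 1,3-dipolar cycloaddition of an azomethine ylide to an alkyne.

On the left, the ylide is a chain of three atoms, C7, N1 and C2. C7 is a methylene end drawn with a minus sign. N1 is drawn with a plus sign, carries a methyl group and is double bonded to C2. C2 bears one hydrogen and an acetyl group, whose carbonyl carbon C8 is double bonded to O5 and carries a second methyl group. The alkyne beside it is terminal: C10 bears the hydrogen, C9 the isopropyl group, and C9-C10 is drawn as a triple bond.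

Reading across the arrow, two bonds form, C2-C9 and C7-C10. The new ring runs from N1 through C2, C9, C10 and C7 back to N1. C9-C10 is drawn as a double bond on the right, with the isopropyl group still on C9, and N1-C2 drops to a single bond. N1 keeps its methyl group and is drawn with no sign, as is C7, and C2 is now a stereocentre that still holds the acetyl group. The drawn product holds a five-membered ring.

With the structures read, the path itself comes next. Unless something else is named, barriers are counted from the complex of the two partners and given in electronic energy, in the gas phase, at B3LYP-D3(BJ)/def2-SVP. Charges are IAO charges and bond orders are Wiberg bond orders in the IAO basis.

Where does the transition state lie? The transition state is reached at 30% of the stretch of the path in which the bonds change. Its shape is s-cis: the non-reacting carbonyl group on C2 has O5 on the same side of its bond to C2 as the double bond to N1.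

How high is that point? The calculation gives a barrier of 11.7 kcal/mol at B3LYP-D3(BJ)/def2-SVP in the gas phase, in electronic energy, above the complex of the two partners, beside a barrier of 13.8 kcal/mol at ωB97M-V/def2-TZVP//B3LYP-D3(BJ)/def2-SVP in the gas phase, in electronic energy, above the complex of the two partners.

How far have the bond changes come there? Judged by how far the bond changes have come at the transition state, 24% on average (under 40% early, over 60% late), the transition state is early; the per cent of the stretch says where it lies on the way, which is another measure. The path has a single stage.

At the transition state the atoms to look at are C2 and C9, and C7 and C10. Once 30% of the stretch of the path in which the bonds change lies behind, the electronic energy at B3LYP-D3(BJ)/def2-SVP in the gas phase has come to 11.7 kcal/mol above the complex of the two partners; C2-C9 measures 2.64 Å (bond order 0.17), C7-C10 measures 2.23 Å (0.31).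

Then the same pairs, C2 with C9 and C7 with C10, are looked at again near the close of the stretch. Once 98% of that stretch lies behind, the energy has come to -42.7 kcal/mol; C2-C9 measures 1.65 Å (bond order 0.90), C7-C10 measures 1.53 Å (1.00).

From the point at 98% of that stretch the energy has 12.5 kcal/mol yet to fall to the minimum at the product end of the path. The calculation assigns the step a reaction energy of -55.2 kcal/mol at B3LYP-D3(BJ)/def2-SVP in the gas phase, in electronic energy, between the minima at the two ends of the path.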